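`CC(C)C[C@H:2]([CH3:9])[O:5][CH:4]=[O:6]`

Start with the bonds to be made and broken, H9-O6, H9-C9 and C2-O5, and read them off the step as drawn: `CC(C)C[C@H:2]([CH3:9])[O:5][CH:4]=[O:6]>>CC(C)C[CH:2]=[CH2:9].[O:5]=[CH:4][OH:6]`.

As drawn, from left to right, this step is an ester pyrolysis (syn elimination of an acid from a carboxylic or carbonic ester).

What are you looking at on the left? The one reactant, `CC(C)C[C@H:2]([CH3:9])[O:5][CH:4]=[O:6]`, is the formate ester of a secondary alcohol. Its oxygen O5 links C2 of the alkyl part to the formyl carbon C4, and C4 carries one hydrogen and a double bond to O6. What does C2 carry? Four different things: its own hydrogen, O5, the methyl carbon C9 and an isobutyl group. That makes C2 a stereocentre as drawn. And C9? It is a methyl carbon with three hydrogens, and H9 is one of them.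

Now take the changes, bond by bond. H9-C9 breaks and H9-O6 forms, which takes H9 from the methyl carbon to the oxygen that is doubly bonded in the ester. C2-O5 breaks, and the alkyl part is cut off from the ester oxygen. C9-C2 rises to a double bond. O5-C4 rises to a double bond, and C4-O6 drops to a single bond. Which atoms take part? H9, C9, C2, O5, C4 and O6 are the reacting atoms, and at the saddle point they form a ring of six atoms.

What comes out? Two molecules. One is `[CH2:9]=[CH:2]CC(C)C`, a terminal alkene with a methylene end at C9, and with one hydrogen and the isobutyl group on C2. The other is `[O:5]=[CH:4][OH:6]`, formic acid, whose hydroxyl oxygen is O6 and whose doubly bonded oxygen is O5.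

Both barriers are electronic energies in the gas phase, counted from the reactant at its lowest located minimum, on geometries from B3LYP-D3(BJ)/def2-SVP.

The barrier of this step: 46.6 kcal/mol at B3LYP-D3(BJ)/def2-SVP; 45.0 kcal/mol at B3LYP-D3(BJ)/def2-TZVP; the move, -1.6 kcal/mol.

That move has a median of -1.1 kcal/mol in its class (151 steps computed alike) and runs from -1.7 kcal/mol to 0.0 kcal/mol in eight of ten: this step lies inside that span.

A next step of this class computed alike: its barrier at B3LYP-D3(BJ)/def2-SVP plus the class's median, give or take 1.1 kcal/mol, is what to expect at B3LYP-D3(BJ)/def2-TZVP: it held in eight of ten or more of these steps.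

This step's own sum, 45.5 kcal/mol, misses its barrier at B3LYP-D3(BJ)/def2-TZVP by 0.5 kcal/mol: within the allowance; without the median added the miss is 1.6 kcal/mol; this step is one of the 151 steps counted.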